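Which bonds have to be made and broken in this step, `C[N+:1](C)([O-:6])[CH2:8][CH2:4]C(=O)C(F)(F)F>>C[N:1](C)[OH:6].O=C(C(F)(F)F)[CH:4]=[CH2:8]`? Read the labels on both sides and you have the list: H4-O6 forms, H4-C4 breaks, C8-N1 breaks, and C4-C8 rises to a double bond. You can check each entry against the drawing. On the left H4 stands on C4, and on the right it stands on O6. On the left C8 is bonded to N1, and on the right no bond joins them. So you count one bond formed and two broken, and C4-C8 is in neither count.

Now take the reactant by itself: `C[N+:1](C)([O-:6])[CH2:8][CH2:4]C(=O)C(F)(F)F`. What sits on N1? Two methyl groups, the oxygen O6 and the methylene carbon C8, and N1 carries a formal plus charge, while O6, bonded to N1 alone, carries the formal minus charge. C8 is joined to C4, and C4 bears H4, a second hydrogen and the carbonyl carbon of the trifluoroacetyl group.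

Where does the hydrogen have to go? From C4 to O6, and you can walk between those two atoms along the chain: O6 stands on N1, N1 on C8, C8 on C4.

What comes apart at the end? One product is the neutral `C[N:1](C)[OH:6]`: N1 has its two methyl groups and O6, O6 carries the former H4, and both formal charges are gone. The other is `[CH2:8]=[CH:4]C(=O)C(F)(F)F`, where a double bond joins C4 and C8, C8 is a terminal methylene, and the carbonyl carbon on C4 still bears its oxygen and the trifluoromethyl group. So one molecule gives two. In the transition state between these two ends, the carbonyl group is s-cis to the forming C4-C8 double bond. How high does this transition state stand?

Energies are electronic, at B3LYP-D3(BJ)/def2-SVP; the barrier is counted from the minimum at the reactant end of the path; each number in a solvent rests on single points at the gas-phase geometries and is set against the gas phase; 0.5 kcal/mol or less counts as about the same. The calculation gives a barrier of 3.9 kcal/mol in the gas phase. In the conductor-like model acetonitrile raises the barrier by 1.3 kcal/mol and toluene raises it by 0.8 kcal/mol. In SMD acetonitrile raises the barrier by 0.3 kcal/mol and toluene lowers it by 0.1 kcal/mol: both count as about the same as in the gas phase. For acetonitrile SMD leaves the barrier 1.0 kcal/mol below the conductor-like model's, the larger of the two gaps between the models. The charges are IAO charges. The named atoms are the nitrogen N1, its oxygen O6, the methylene carbons C8 and C4, and the hydrogen H4, and at them H4-O6 forms, H4-C4 breaks, C8-N1 breaks, and C4-C8 rises to a double bond. Signs aside, the named atoms bear about as much charge at the transition state as at the reactant end of the path. Of every 100 steps computed alike whose named atoms bear about as much charge, signs aside, at the transition state, acetonitrile in the conductor-like model lowers the barrier in 51, leaves it about the same in 33 and raises it in 16: this step is one of the 16 with the higher barrier; in SMD acetonitrile leaves this step's barrier about the same.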